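`C[N@+:4](Cc1ccccc1)([CH2:1][C:6]#[CH:2])[O-:5]>>C[N:4](Cc1ccccc1)[O:5][CH:2]=[C:6]=[CH2:1]`

`C[N@+:4](c1ccco1)([CH2:1][C:6]#[CH:2])[O-:5]>>C[N:4](c1ccco1)[O:5][CH:2]=[C:6]=[CH2:1]`

Taken from left to right as drawn, each of the two reactions is a [2,3] shift of propargylamine N-oxides to O-allenyl hydroxylamines.

One group separates the two reactions: the group on N4, a benzyl group in the benzyl member and a 2-furyl group in the 2-furyl member. On the left-hand side of each reaction stands an amine oxide, with a formal positive charge on N4 and a formal negative charge on O5; N4 also carries a propargyl chain, joined through its methylene carbon C1 and ending in the alkyne carbons C6 and C2. On the right-hand side stands a neutral hydroxylamine, whose oxygen carries an allene made up of C2, C6 and C1, with C1 as the methylene end. In both members, C2-O5 forms and C1-N4 breaks. C6-C1 rises to a double bond, and C2-C6, drawn triple on the left-hand side, drops to a double bond. The changed group is bonded to N4 on both sides, and N4 is an atom whose bonds change. In the benzyl member a methylene carbon lies between N4 and the phenyl ring; in the 2-furyl member the furan ring is bonded to N4 directly, through the ring carbon next to the ring oxygen.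

Reaction energies are ranked with their signs, the more negative being the lower, and not ranked at 1.0 kcal/mol or less apart; gas phase and electronic energy are common to the four reaction energies; a reaction energy is, for both members, the difference between the reactant and the product, each at its lowest located minimum, left-hand side subtracted from right-hand side; the same structures, those optimised at B3LYP-D3(BJ)/def2-SVP, are used at both levels.

At M06-2X/def2-TZVP the reaction energy of the benzyl member is -10.4 kcal/mol and that of the 2-furyl member -19.2 kcal/mol; the two differ by 8.8 kcal/mol, with the 2-furyl member the lower.

The reaction energies at ωB97M-V/def2-TZVP are -11.7 kcal/mol (the benzyl member) and -20.2 kcal/mol (the 2-furyl member); the two differ by 8.5 kcal/mol, with the 2-furyl member the lower.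

The 2-furyl member's reaction energy less the benzyl member's equals the energy of an exchange on paper, in which the 2-furyl member's reaction runs forwards and the benzyl member's backwards.

From M06-2X/def2-TZVP to ωB97M-V/def2-TZVP, -1.3 kcal/mol is the shift of the benzyl member's reaction energy and -1.0 kcal/mol that of the 2-furyl member's; the difference reads -8.8 kcal/mol at M06-2X/def2-TZVP and -8.5 kcal/mol at ωB97M-V/def2-TZVP and so changes by 0.3 kcal/mol.

For this class the count runs over 46 pairs, which draw on 36 reactions: by size, reaction energies shift by 1.0 kcal/mol in the median and differences change by 0.1 kcal/mol; eight in ten differences change by no more than 0.3 kcal/mol; a lower member is named at M06-2X/def2-TZVP in 22 pairs; at ωB97M-V/def2-TZVP that member stays lower in 21, gives way in none, and the call is too close in 1; this pair was itself counted for the class.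

Given a further pair from this class, take the difference at ωB97M-V/def2-TZVP to be its value at M06-2X/def2-TZVP: within 0.3 kcal/mol of that value eight times out of ten; in 21 of the 22 ranked pairs the lower member stays the same; single reaction energies are shifted at least twice as much, 1.0 kcal/mol against 0.1 kcal/mol in the median; agreement between the two settings is counted; the accuracy of either level is a separate matter.

In this pair the difference changes by 0.3 kcal/mol, within the rule's 0.3 kcal/mol; the ranking is the same both times: the 2-furyl member lies lower at M06-2X/def2-TZVP and at ωB97M-V/def2-TZVP.

How often such an estimate holds was counted on some computed cases of the class; for further cases it may hold less often.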